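Student: When these two molecules meet, which bonds change, how high is the barrier, and where on the path does it stand?

Tutor: Let us start at the reactant end and read the two partners exactly as they are drawn: `CC(C)(C)[C:9]#[N+:6][N-:7]C.C[C:5]#[CH:2]>>CC(C)(C)[c:9]1[n:6][n:7](C)[cH:2][c:5]1C`. As drawn, from left to right, this step is a 1,3-dipolar cycloaddition of a nitrile imine to an alkyne.

Take the nitrile imine, `C[N-:7][N+:6]#[C:9]C(C)(C)C`, atom by atom. The tert-butyl group stands on C9, and C9 is drawn with a triple bond to N6, which carries the positive formal charge. N6 is joined to N7, which carries the negative formal charge and a methyl group. The alkyne, `[CH:2]#[C:5]C`, has a triple bond between C5, which bears a methyl group, and C2, which bears a hydrogen.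

Now read the other side of the arrow. The product, `C[c:5]1[cH:2][n:7](C)[n:6][c:9]1C(C)(C)C`, holds a five-membered ring. Going round it, we meet C9, N6, N7, C2 and C5, and two bonds form to close it: C9-C5 and N7-C2. The tert-butyl group stays on C9, the methyl groups stay on N7 and C5, and the hydrogen stays on C2. C9-N6 and C5-C2, drawn triple in the partners, are ring bonds in the product. The two pairs of atoms to watch, then, are C9 with C5 and N7 with C2.

Now we follow the path, and two conventions come with it. Throughout, unless something else is named, barriers are counted from the complex of the two partners and given in electronic energy, in the gas phase, at B3LYP-D3(BJ)/def2-SVP. Also, by bond order is meant the Wiberg bond order in the IAO basis.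

Where on the path does the transition state lie? The transition state comes at 21% of the stretch of the path in which the bonds change.

How high is that barrier? The climb comes out as a 13.2 kcal/mol barrier in electronic energy above the complex of the two partners at B3LYP-D3(BJ)/def2-SVP in the gas phase. Beside it stands a 14.5 kcal/mol barrier in electronic energy above the complex of the two partners at ωB97M-V/def2-TZVP//B3LYP-D3(BJ)/def2-SVP in the gas phase.

How far have the forming bonds come at the transition state? The two forming bonds have made 17% of their change in bond order at the transition state, on average: by that measure (under 40% early, over 60% late) it is early; where it lies on the way, in per cent of the stretch, is another measure.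

Take C9-C5 and N7-C2 at a point on the way: 25% into the stretch of the path in which the bonds change, the electronic energy at B3LYP-D3(BJ)/def2-SVP in the gas phase stands at 12.9 kcal/mol above the complex of the two partners; C9-C5 is 2.38 Å long (bond order 0.27), N7-C2 is 2.25 Å long (0.28).

Do those two bonds change together or one after the other? Along the path N7-C2 and C9-C5 change together.

Look once more at the pairs C9 with C5 and N7 with C2: 100% into the stretch of the path in which the bonds change, the electronic energy at B3LYP-D3(BJ)/def2-SVP in the gas phase stands at 88.3 kcal/mol below the complex of the two partners; C9-C5 is 1.48 Å long (bond order 1.22), N7-C2 is 1.39 Å long (1.21). At 100% of that stretch the path is not yet at its end: the energy there lies 12.8 kcal/mol above the minimum at the product end of the path. The calculation finds a reaction energy of -101.1 kcal/mol in electronic energy between the minima at the two ends of the path at B3LYP-D3(BJ)/def2-SVP in the gas phase.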